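`C=N[O:6][CH2:9][O:3][C:5](=C)N`

Two groups stand next to the reacting atoms in this molecule: C5 carries an amino group and a double bond to a methylene end, and O6 is tied to the nitrogen of a nitrogen-carbon double bond. The step as drawn is `C=N[O:6][CH2:9][O:3][C:5](=C)N>>[O:3]=[CH2:9].C=N[O:6][C:5](=C)N`. What changes in this step is this: a carbon-oxygen bond forms, two carbon-oxygen bonds break and a carbon-oxygen single bond becomes a double bond; the class of this step holds steps that start from one molecule, taken from two public data sets and computed anew, that share one pattern of such changes with it. For the class it counts which bonds change and which of them share an atom, nothing else in the molecule; no member has more than 10 non-hydrogen atoms. The reactant `C=N[O:6][CH2:9][O:3][C:5](=C)N` is an open chain that holds no ring, and no atom in it carries a formal charge. A methylene carbon, C9, is bonded to two oxygens, O3 and O6, and to two hydrogens. O3 is the link between C9 and C5, and it bears no other group. O6 is the link between C9 and the nitrogen. C5 has three neighbours in the reactant: O3, the amino nitrogen and the carbon of the methylene end. In the step, C5-O6 forms, C5-O3 breaks and C9-O6 breaks, while C9-O3 rises to a double bond. At the saddle point C5, O3, C9 and O6 make up a ring of four atoms. Two molecules come out of the step. One is formaldehyde, `[CH2:9]=[O:3]`, in which O3 bears C9 by a double bond. The other is `C=N[O:6][C:5](=C)N`, in which O6 now stands directly on C5. In this class one molecule passes through the saddle point; its barriers here are measured from the minimum at the reactant end of the path, at B3LYP-D3(BJ)/def2-SVP, on that level's own geometries and harmonic frequencies, the gas ideal at 1 atm, 298.15 K. Three terms lead from the electronic barrier to the free energy of activation: zero-point energy, thermal enthalpy, and minus the temperature times the entropy, each as a change. This step's barrier is 67.5 kcal/mol in electronic energy and 64.4 kcal/mol in free energy: a correction of -3.1 kcal/mol. 110 steps of the class are counted: their median correction is -2.1 kcal/mol, and four of five run from -3.4 kcal/mol to -0.9 kcal/mol; this step's correction lies inside that range. Taking 2.1 kcal/mol off the electronic barrier of each of these steps gave the one in free energy to within 1.3 kcal/mol in at least four cases in five: the margin to keep. Checked on this step itself: 65.4 kcal/mol from the rule, 64.4 kcal/mol from the calculation, a distance of 1.0 kcal/mol, inside the margin.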